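The bonds that decide `C[C:2]#[N+:7][CH-:9]/[CH:8]=[C:1](/c1cc(F)cc(F)c1)[CH3:6]>>C/[CH:2]=[N:7]/[CH:9]=[CH:8]\[C:1](c1cc(F)cc(F)c1)=[CH2:6]` are H6-C6, which breaks, and H6-C2, which forms. The step drawn here, read from left to right, is a [1,6] shift of hydrogen from a methyl group, cis to the dipole on the far carbon of the vinyl group, to the nitrile carbon of a C-vinyl nitrile ylide, giving a 2-azatriene. In the drawn reactant, C6 is a methyl carbon on C1, and C1 also bears a difluorophenyl ring and a double bond to C8. C8 is joined to C9, C9 to N7, and N7 to C2, the nitrile carbon, which carries a second methyl group. H6 thus has to pass from one end of the chain C6, C1, C8, C9, N7, C2 to the other. The drawing also rearranges bonds in between: C6-C1 rises to a double bond, C1-C8 drops to a single bond, C8-C9 rises to a double bond and N7-C2 drops from a triple to a double bond. The formal charges, positive on N7 and negative on C9, are gone in the drawn product. How high is the saddle point of this shift? From which minimum is that height counted? Does the number stay put when the level of theory or the medium is changed?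

The setting, unless another is named: electronic energy, ωB97M-V/def2-TZVP//B3LYP-D3(BJ)/def2-SVP, the gas phase, with a barrier measured from the reactant at its lowest located minimum. The climb to the saddle point comes to a barrier of 13.9 kcal/mol in electronic energy above the reactant at its lowest located minimum at ωB97M-V/def2-TZVP//B3LYP-D3(BJ)/def2-SVP in the gas phase. The path itself starts from a minimum of the reactant, and that minimum is a starting point of its own. Counted from it, the same saddle point stands at a barrier of 11.9 kcal/mol in electronic energy above the minimum at the reactant end of the path at ωB97M-V/def2-TZVP//B3LYP-D3(BJ)/def2-SVP in the gas phase.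

Next comes the level of theory. Keeping the structures of the saddle point and of the minima on both sides as B3LYP-D3(BJ)/def2-SVP gave them, the barrier in electronic energy above the reactant at its lowest located minimum in the gas phase is 12.8 kcal/mol at B3LYP-D3(BJ)/def2-SVP, 13.8 kcal/mol at M06-2X/6-31G(d), 12.7 kcal/mol at ωB97X-D/6-311+G(d,p), 13.6 kcal/mol at ωB97X-D/def2-TZVP and 13.9 kcal/mol at ωB97M-V/def2-TZVP. Set against the level of the geometry, going from B3LYP-D3(BJ)/def2-SVP to ωB97X-D/6-311+G(d,p)//B3LYP-D3(BJ)/def2-SVP, in electronic energy in the gas phase, moves the barrier, counted from the reactant at its lowest located minimum, by 0.1 kcal/mol: the two values count as about the same. Likewise, going from B3LYP-D3(BJ)/def2-SVP to ωB97X-D/def2-TZVP//B3LYP-D3(BJ)/def2-SVP, in electronic energy in the gas phase, moves the barrier, counted from the reactant at its lowest located minimum, by 0.8 kcal/mol: the two values count as about the same.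

The medium is the remaining question, with one solvent and two continuum models to begin with: the barrier, counted from the reactant at its lowest located minimum, rises by 1.3 kcal/mol on the way from the gas phase into a conductor-like polarizable continuum model of acetonitrile, at B3LYP-D3(BJ)/def2-SVP, in electronic energy, and the barrier, counted from the reactant at its lowest located minimum, rises by 1.8 kcal/mol on the way from the gas phase into the SMD (solvation model based on density) continuum model of acetonitrile, at B3LYP-D3(BJ)/def2-SVP, in electronic energy. Turning to the second solvent, the barrier, counted from the reactant at its lowest located minimum, moves by 0.7 kcal/mol on the way from the gas phase into a conductor-like polarizable continuum model of toluene, at B3LYP-D3(BJ)/def2-SVP, in electronic energy: the two values count as about the same, and the barrier, counted from the reactant at its lowest located minimum, rises by 1.2 kcal/mol on the way from the gas phase into the SMD (solvation model based on density) continuum model of toluene, at B3LYP-D3(BJ)/def2-SVP, in electronic energy.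

The step leads to the neutral product, with the former H6 on C2. The path closes with a reaction energy of -16.5 kcal/mol in electronic energy between the minima at the two ends of the path at B3LYP-D3(BJ)/def2-SVP in the gas phase. It also has a reaction energy of -24.3 kcal/mol in electronic energy between the minima at the two ends of the path at ωB97M-V/def2-TZVP//B3LYP-D3(BJ)/def2-SVP in the gas phase.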